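I read the groups off the drawing: `O=C1CC[CH:5]=[C:7]1Br.N#Cc1ccc([C:6](=[O:3])[O:2][OH:10])cc1>>O=C1CC[C@@H:5]2[C@@:7]1(Br)[O:10]2.N#Cc1ccc([C:6]([OH:3])=[O:2])cc1`. C7 carries a bromine atom and sits next to the ring ketone. C5 carries one hydrogen. The ring has five atoms. On the other partner, O10 stands between O2 and H10. C6 is bonded to O2 and O3, and a cyano group sits para to it on the aryl ring.

As drawn, from left to right, this step is an epoxidation of an alkene by a peracid (the Prilezhaev reaction).

I commit to the bonds. C5-O10 and C7-O10 form, so a new ring closes on O10. O10-O2 breaks, O10-H10 breaks, and H10-O3 forms. C5-C7 drops to a single bond. O2-C6 rises to a double bond, and C6-O3 drops to a single bond.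

A forecaster with only these structures would reason like this. The forecaster reasoned that the ketone would pull electrons out of the double bond. It reasoned that the bromine on C7 would withdraw still more. The forecaster expected the cyano group to offset part of this. It concluded that the barrier would stand above that of a simple alkene. The forecaster reasoned that two strong carbon-oxygen bonds would replace a weak oxygen-oxygen bond and a pi bond. It thought the lost conjugation with the ketone would trim the energy released.

Now I need a number. The level is ωB97M-V/def2-TZVP//B3LYP-D3(BJ)/def2-SVP in the gas phase, the energies are given in electronic energy and a barrier is counted from the separated molecules, unless something else is named. The calculation gives a 25.5 kcal/mol barrier above the separated molecules, in electronic energy at ωB97M-V/def2-TZVP//B3LYP-D3(BJ)/def2-SVP in the gas phase. The blind forecast of 24.0 kcal/mol for the barrier in electronic energy above the separated molecules at ωB97M-V/def2-TZVP//B3LYP-D3(BJ)/def2-SVP in the gas phase proved 1.5 kcal/mol too low, which counts as a hit.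

I go through the kinds of energy one at a time. Zero-point energy is the vibrational energy that a molecule keeps even at absolute zero. With that term in, I get a 25.2 kcal/mol barrier above the separated molecules, in electronic energy with zero-point energy at ωB97M-V/def2-TZVP//B3LYP-D3(BJ)/def2-SVP in the gas phase. Enthalpy comes next, with a 25.2 kcal/mol barrier above the separated molecules, in enthalpy at ωB97M-V/def2-TZVP//B3LYP-D3(BJ)/def2-SVP in the gas phase. Free energy brings a 37.1 kcal/mol barrier above the separated molecules, in free energy (harmonic, 1 atm) at ωB97M-V/def2-TZVP//B3LYP-D3(BJ)/def2-SVP in the gas phase. The treatment of low modes gives a 38.9 kcal/mol barrier above the separated molecules, in free energy (low modes after Grimme, 1 atm) at ωB97M-V/def2-TZVP//B3LYP-D3(BJ)/def2-SVP in the gas phase. The standard state is the last switch. I now have a 35.2 kcal/mol barrier above the separated molecules, in free energy (harmonic, 1 M) at ωB97M-V/def2-TZVP//B3LYP-D3(BJ)/def2-SVP in the gas phase. With the low modes treated as well, I reach a 37.0 kcal/mol barrier above the separated molecules, in free energy (low modes after Grimme, 1 M) at ωB97M-V/def2-TZVP//B3LYP-D3(BJ)/def2-SVP in the gas phase.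

Now the zero. So far I have counted from the separated molecules. The two partners also form a complex at the reactant end of the path. From that complex I read a 34.4 kcal/mol barrier above the complex of the two partners, in electronic energy at ωB97M-V/def2-TZVP//B3LYP-D3(BJ)/def2-SVP in the gas phase. The same start in free energy offers a 33.3 kcal/mol barrier above the complex of the two partners, in free energy (low modes after Grimme, 1 atm) at ωB97M-V/def2-TZVP//B3LYP-D3(BJ)/def2-SVP in the gas phase.

I also want the gap between the two zeros. Counted from the complex of the two partners the barrier in electronic energy at B3LYP-D3(BJ)/def2-SVP in the gas phase is 12.5 kcal/mol higher than counted from the separated molecules. One caution: in a basis of this size each partner borrows the other's basis functions once the two are close, which lowers the complex and the transition state by a few kcal/mol against the separated molecules (basis-set superposition).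

Now I go to the end of the path. The two minima show a reaction energy of -45.3 kcal/mol between the minima at the two ends of the path, in electronic energy at B3LYP-D3(BJ)/def2-SVP in the gas phase. The same ends have a reaction energy of -47.3 kcal/mol between the minima at the two ends of the path, in electronic energy at ωB97M-V/def2-TZVP//B3LYP-D3(BJ)/def2-SVP in the gas phase. The free molecules have a reaction energy of -46.6 kcal/mol between the separate, relaxed molecules of the two sides, in electronic energy at ωB97M-V/def2-TZVP//B3LYP-D3(BJ)/def2-SVP in the gas phase. The blind forecast of -52.0 kcal/mol for the reaction energy in electronic energy between the separate, relaxed molecules of the two sides at ωB97M-V/def2-TZVP//B3LYP-D3(BJ)/def2-SVP in the gas phase proved 5.4 kcal/mol too low.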